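The bonds to be made and broken are read from the labels of `C/[N+:8]([CH2-:1])=[CH:6]\[C:9](C)=O.CN(C)C(=O)[C:7]#[CH:4]>>CN(C)C(=O)[C:7]1=[CH:4][CH2:1][N:8](C)[C@@H:6]1[C:9](C)=O`. The step drawn here, read from left to right, is a 1,3-dipolar cycloaddition of an azomethine ylide to an alkyne. On the left stand two molecules. The ylide carries a formal positive charge on N8 and a formal negative charge on its methylene end, C1; N8 also bears a methyl group and is doubly bonded to C6, which holds one hydrogen and an acetyl group attached through C9. The alkyne has a terminal carbon, C4, with one hydrogen, and an inner carbon, C7, with a dimethylamide group. On the right stands one neutral molecule, a five-membered ring of four carbons and one nitrogen. Two bonds are new there, C6-C7 and C1-C4, and no pair of atoms has come apart. The bond C7-C4, triple in the alkyne, is a double bond in the product, and the double bond between N8 and C6 of the ylide has become a single bond. C1 is now a ring methylene between C4 and N8. C6 is a stereocentre as drawn, with its hydrogen, its acetyl group, N8 and C7 around it. The geometries come from B3LYP-D3(BJ)/def2-SVP and stay the same at both levels; electronic energies in the gas phase are used throughout; a reaction energy is the difference between the separate, relaxed molecules of the two sides. This step's reaction energy reads -71.0 kcal/mol at M06-2X/def2-TZVP and -77.0 kcal/mol at ωB97M-V/def2-TZVP, a shift of -6.0 kcal/mol. Over 482 counted steps of this class, the shift has its median at -5.5 kcal/mol; -6.7 kcal/mol to -4.3 kcal/mol holds eight of ten; this step, one of those counted, lies inside that span. As to a further step of the class, the reaction energy at ωB97M-V/def2-TZVP is estimated as the one at M06-2X/def2-TZVP less 5.5 kcal/mol; 1.2 kcal/mol is the margin, that span's farthest reach from its median; the margin is on the shift between the two levels alone, not on how accurate either level is. Applied to this step, the rule turns -71.0 kcal/mol into -76.5 kcal/mol (less 5.5 kcal/mol); the value computed at ωB97M-V/def2-TZVP is -77.0 kcal/mol; the two values lie 0.5 kcal/mol apart, inside the margin.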